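How do these two molecules join into one ring, which new bond comes first, and how high is the climb on the way?

Good question, and we can begin with the drawing alone. The reaction as drawn is `c1csc([C:8]#[N+:7][O-:3])c1.CCOC(=O)[C:4]#[CH:6]>>CCOC(=O)[c:4]1[o:3][n:7][c:8](-c2cccs2)[cH:6]1`. Read the left side partner by partner. In the first partner, C8 carries a thiophene ring through a single bond and is joined to N7 by a triple bond. N7 in turn carries O3, with a formal positive charge on N7 and a formal negative charge on O3. So the chain C8, N7, O3 has a carbon at one end and an oxygen at the other. In the second partner, C4 and C6 share a triple bond. C4 bears the ethyl ester group, and C6 bears a hydrogen.

Now read the right side. The product holds a five-membered ring made of O3, N7, C8, C6 and C4. Two bonds must form, C8-C6 and O3-C4. The carbon end of the chain is joined to the carbon with the hydrogen, and the oxygen end is joined to the carbon with the ester group. The thiophene ring stays on C8, the ester group stays on C4 next to O3, and C6, still carrying its hydrogen, sits between C4 and C8. Every atom of both partners is still there on the right.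

As drawn, from left to right, this step is a 1,3-dipolar cycloaddition of a nitrile oxide to an alkyne.

Now let us follow the path from the reactant end. Here the level is B3LYP-D3(BJ)/def2-SVP in the gas phase, energies are told in electronic energy and a barrier is measured from the complex of the two partners, save where something else is named. Also, the bond orders are of Wiberg's kind, in the IAO basis.

Keep your eye on the pair C8 and C6 and on the pair O3 and C4: the point at 3% of the stretch of the path in which the bonds change has an electronic energy at B3LYP-D3(BJ)/def2-SVP in the gas phase of 12.8 kcal/mol above the complex of the two partners, with 2.43 Å for C8-C6 (bond order 0.09), 2.57 Å for O3-C4 (0.06).

You asked about the climb, so take its top next. Where does the transition state lie? The transition state is reached at 23% of the stretch of the path in which the bonds change. The two forming bonds have made 19% of their change in bond order at the transition state, on average: by that measure (under 40% early, over 60% late) it is early; where it lies on the way, in per cent of the stretch, is another measure.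

How high does it stand? The calculation gives a barrier of 16.7 kcal/mol at B3LYP-D3(BJ)/def2-SVP in the gas phase, in electronic energy, above the complex of the two partners. Beside it stands a barrier of 18.1 kcal/mol at ωB97M-V/def2-TZVP//B3LYP-D3(BJ)/def2-SVP in the gas phase, in electronic energy, above the complex of the two partners.

That leaves your question about the new bonds. Do they change together or one after the other? Along the path O3-C4 lags behind C8-C6. In numbers, C8-C6 is half changed at 41% of the stretch of the path in which the bonds change, and O3-C4 is half changed at 60% of that stretch. The path has a single stage.

Return now to C8-C6 and O3-C4 once more: the point at 77% of the stretch of the path in which the bonds change has an electronic energy at B3LYP-D3(BJ)/def2-SVP in the gas phase of 26.5 kcal/mol below the complex of the two partners, with 1.52 Å for C8-C6 (bond order 1.06), 1.81 Å for O3-C4 (0.76).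

From the point at 77% of that stretch the energy has 48.7 kcal/mol yet to fall to the minimum at the product end of the path. The step as a whole has a reaction energy of -75.2 kcal/mol at B3LYP-D3(BJ)/def2-SVP in the gas phase, in electronic energy, between the minima at the two ends of the path.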